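If you change one group on a nitrogen and leave every reacting atom in place, what happens to the barrier?

Start with the drawing. Here is the (methoxycarbonyl)methyl member: `COC(=O)C[N+:7]([B-:5](F)(F)[CH2:3][CH:1]=[CH2:6])=[CH2:8]>>COC(=O)C[N:7]([B:5](F)F)[CH2:8][CH2:6][CH:1]=[CH2:3]`. Read it from the left. N7 carries a formal plus charge and B5 a formal minus charge. N7 is double-bonded to the methylene carbon C8 and single-bonded to B5. B5 holds two fluorine atoms and a three-carbon chain, C3, C1 and C6, with its double bond between C1 and C6.

What must happen? The chain end C6 meets C8, and the new bond C6-C8 forms. C3-B5 breaks. C6-C1 drops to a single bond, C1-C3 rises to a double bond, and N7-C8 drops to a single bond. In the product, `[CH2:3]=[CH:1][CH2:6][CH2:8][N:7](CC(=O)OC)[B:5](F)F`, both formal charges are gone and B5 is left with three bonds.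

Now the partner: `[CH2:6]=[CH:1][CH2:3][B-:5](F)(F)[N+:7](=[CH2:8])C1CCC1`. What differs? Look at N7 and nothing else. In the first partner it carries a methylene bearing the ester group. In the second it carries a four-membered carbon ring, the cyclobutyl group. As drawn, N7 forms no new bond and breaks none, yet it is bonded to both C8 and B5, the atoms that gain and lose a bond. So the change sits right beside the reacting ends.

That leaves three questions for you. Does the barrier move, and which way? Do the two bonds stand at the saddle point as they stood in the other member? And where does each step end?

Take the energy first. The setting, unless another is named: electronic energy, ωB97M-V/def2-TZVP//B3LYP-D3(BJ)/def2-SVP, the gas phase, with a barrier measured from the reactant at its lowest located minimum. Going from the (methoxycarbonyl)methyl member to the cyclobutyl member raises the barrier in electronic energy above the reactant at its lowest located minimum at ωB97M-V/def2-TZVP//B3LYP-D3(BJ)/def2-SVP in the gas phase by 4.6 kcal/mol, from 13.7 kcal/mol to 18.3 kcal/mol.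

Now go to each saddle point. In the (methoxycarbonyl)methyl member the reacting atoms form a ring of six atoms, a boat. In the cyclobutyl member they form a ring of six atoms, a boat. How far has the new bond C6-C8 come, and how far has C3-B5 gone? Bond orders are Wiberg bond orders in the IAO basis, at B3LYP-D3(BJ)/def2-SVP. The calculation sets the pair side by side: the two members are about the same in the mean share of their change in bond order that the two forming and breaking bonds have made, the share of its change in bond order that C6-C8 has made, the share of its change in bond order that C3-B5 has made and the synchronicity, all at the transition state. Within the cyclobutyl member, at the transition state of the cyclobutyl member, C6-C8 and C3-B5 are about equally far along.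

Where does the step end? The reaction energy in electronic energy between the reactant and the product, each at its lowest located minimum at ωB97M-V/def2-TZVP//B3LYP-D3(BJ)/def2-SVP in the gas phase for the cyclobutyl member, -22.3 kcal/mol, is higher than that for the (methoxycarbonyl)methyl member, -27.6 kcal/mol.

One last question: how does the pair look with the method behind the geometries? The barrier in electronic energy above the reactant at its lowest located minimum at B3LYP-D3(BJ)/def2-SVP in the gas phase for the (methoxycarbonyl)methyl member, 10.6 kcal/mol, is lower than that for the cyclobutyl member, 13.7 kcal/mol.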